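What does one halogen, exchanged on a single carbon, do to a ring-forming step: to its barrier, and to the way its two new bonds grow?

Look at the fluoro member: `F/[CH:7]=[CH:6]/[CH:4]=[CH2:8].COC(=O)[C:1](F)=[CH2:9]>>COC(=O)[C@@:1]1(F)[CH2:8][CH:4]=[CH:6][C@@H:7](F)[CH2:9]1`. The diene `[CH2:8]=[CH:4]/[CH:6]=[CH:7]/F` meets `[CH2:9]=[C:1](F)C(=O)OC`. In the chloro member the same diene meets `[CH2:9]=[C:1](Cl)C(=O)OC`. What has been changed? Only the halogen on C1, the carbon that also carries the ester group. And where does that sit relative to the reacting atoms? Right on one of them, as you can see: C8-C1 forms at this very carbon. The other new bond, C7-C9, forms at the methylene carbon next to C1. C1-C9 drops to a single bond, C8-C4 and C6-C7 drop to single bonds, and C4-C6 rises to a double bond.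

That leaves two questions open. How high is the barrier in each member? And what do the forming bonds look like at each transition state?

Start with the barrier: the level is ωB97M-V/def2-TZVP//B3LYP-D3(BJ)/def2-SVP in the gas phase and the energies are given in electronic energy, unless something else is named; a barrier is counted from the separated molecules. In the calculation, from the fluoro member to the chloro member the barrier in electronic energy above the separated molecules at ωB97M-V/def2-TZVP//B3LYP-D3(BJ)/def2-SVP in the gas phase goes down by 1.4 kcal/mol, from 18.8 kcal/mol to 17.4 kcal/mol.

Now take the transition states in turn. In the fluoro member the reacting atoms form a ring of six atoms; the approach is endo, and the ester carbonyl is s-cis to the C1-C9 double bond. What about the chloro member? Its reacting atoms form a ring of six atoms; the approach is endo, and the ester carbonyl is s-cis to the C1-C9 double bond.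

How far has each bond come? You need a measure for that: the bond orders are of Wiberg's kind, in the IAO basis, at B3LYP-D3(BJ)/def2-SVP. The halogen stands on C1. The bond to ask about now is C8-C1, and then C7-C9, one atom along. How do the two members compare on these bonds? The two members are about the same in the mean share of their change in bond order that the two forming bonds have made, the share of its change in bond order that C8-C1 has made and the share of its change in bond order that C7-C9 has made, all at the transition state.

Now look inside one structure, and ask which new bond has come further. At the transition state of the chloro member, C7-C9 is further along than C8-C1.

How evenly do the bonds change? The synchronicity at the transition state of the fluoro member, 0.77, is larger than that at the transition state of the chloro member, 0.71. And where on the path does the saddle point lie? The transition state is early in both members.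

Where does the step end, once `COC(=O)[C@@]1(F)CC=C[C@@H](F)C1` or `COC(=O)[C@@]1(Cl)CC=C[C@@H](F)C1` has formed? The reaction energy in electronic energy between the separate, relaxed molecules of the two sides at ωB97M-V/def2-TZVP//B3LYP-D3(BJ)/def2-SVP in the gas phase for the fluoro member, -50.1 kcal/mol, and that for the chloro member, -49.3 kcal/mol, are about the same.

Finally, set a second pair of barriers beside the first: the barrier in electronic energy above the separated molecules at B3LYP-D3(BJ)/def2-SVP in the gas phase for the fluoro member, 11.7 kcal/mol, is higher than that for the chloro member, 10.2 kcal/mol.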